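In `Cl[C:12]1=[CH:13][CH2:11][CH2:10][CH:3]=[CH:9]1.CN1C(=O)[CH:1]=[CH:7]C1=O>>Cl[c:12]1[cH:13][cH:11][cH:10][cH:3][cH:9]1.CN1C(=O)[CH2:1][CH2:7]C1=O`, the bonds to be made are H11-C1 and H10-C7, and the bonds to be broken are H11-C11 and C10-H10. The step drawn here, read from left to right, is a transfer of two hydrogens from a dihydroarene to an alkene, drawn as one step. The dihydroarene is a chlorocyclohexadiene, a six-membered carbon ring in which the double bonds C12-C13 and C3-C9 are joined through the single bond C9-C12. The two saturated ring carbons, C11 and C10, are bonded to each other. Each is a methylene carbon: C11 carries H11 and one further hydrogen, and C10 carries H10 and one further hydrogen. The chlorine atom is bonded to C12, a diene carbon that bears no hydrogen and whose ring neighbours are C13 and C9. The alkene is a maleimide, a five-membered ring of one nitrogen, two carbonyl carbons, C1 and C7, with a methyl group on the nitrogen. C1 and C7 are joined by a double bond. Each of them bears one hydrogen and is bonded to one carbonyl carbon. H11 passes from C11 to C1 and H10 passes from C10 to C7, so the two hydrogens leave neighbouring carbons and arrive on neighbouring carbons. C1-C7 drops to a single bond, which gives a saturated five-membered imide ring, a succinimide, with two hydrogens on each of C1 and C7. C11 and C10 keep one hydrogen each. C11-C10, C11-C13, C10-C3 and C9-C12 gain double-bond character, and with C3-C9 and C12-C13 they make up the benzene ring of chlorobenzene, with the chlorine atom on C12. Counted from the separated molecules: electronic energies, gas phase, geometries from B3LYP-D3(BJ)/def2-SVP throughout. +5.2 kcal/mol: by so much this step's barrier moves from B3LYP-D3(BJ)/def2-SVP, 14.5 kcal/mol, to B3LYP-D3(BJ)/def2-TZVP, 19.7 kcal/mol. That move has a median of +4.1 kcal/mol in its class (32 steps computed alike) and runs from +3.4 kcal/mol to +4.9 kcal/mol in eight of ten: this step lies over the upper end of that span. What to allow for on a next step of this class computed alike: 0.8 kcal/mol around the barrier at B3LYP-D3(BJ)/def2-SVP with the class's median added, as in eight of ten or more of these steps. For this step the sum is 18.6 kcal/mol and the barrier at B3LYP-D3(BJ)/def2-TZVP 19.7 kcal/mol: 1.1 kcal/mol apart, outside the allowance; without the median added the miss is 5.2 kcal/mol; this step is one of the 32 steps counted.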